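In `C/[N:1]=[N+:3](\C)[N-:5]C(=O)C(F)(F)F.c1cc([C:6]#[CH:2])ccn1>>C[N:1]1[N:3](C)[N:5](C(=O)C(F)(F)F)[C:6](c2ccncc2)=[CH:2]1`, methyl groups sit on N1 and N3 and a trifluoroacetyl group on N5, while a pyridine ring, joined through the ring carbon para to its nitrogen, sits on C6 and a hydrogen on C2. As drawn, from left to right, this step is a 1,3-dipolar cycloaddition of an azimine to an alkyne.

What are the two molecules on the left? The azimine `C/[N:1]=[N+:3](\C)[N-:5]C(=O)C(F)(F)F` is a chain of three nitrogens, N1, N3 and N5. As drawn, N1-N3 is a double bond, N3 carries the formal positive charge and N5 the formal negative charge. The alkyne `c1cc([C:6]#[CH:2])ccn1` is a terminal one, with a triple bond between C6 and C2.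

What stands on the right? The product `C[N:1]1[N:3](C)[N:5](C(=O)C(F)(F)F)[C:6](c2ccncc2)=[CH:2]1` is a single molecule with a ring of five atoms, three of them nitrogen and two of them carbon.

Which bonds are new? Two bonds form, N1-C2 and N5-C6. Each joins one end of the nitrogen chain to one carbon of the alkyne. The nitrogen with the trifluoroacetyl group and the carbon with the pyridine ring are now directly bonded.

Which bonds are gone? No link between two atoms is gone; the change lies in the multiplicity of the drawn bonds. N1-N3 drops to a single bond. C2-C6, a triple bond in the alkyne, is a double bond in the product. The formal charges on N3 and N5 are absent from the product as drawn.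

The two reaction energies told here are taken between the separate, relaxed molecules of the two sides, as the product side's energy less the reactant side's; the geometries, the harmonic frequencies and the energies all come from one level, B3LYP-D3(BJ)/def2-SVP in the gas phase; the class is one in which two molecules become one; each species counts as an ideal gas at 1 atm, 298.15 K. The correction of this step is +18.4 kcal/mol: its reaction energy is -64.5 kcal/mol in electronic energy and -46.1 kcal/mol in free energy. The entropy term alone comes to +15.3 kcal/mol: the product is one molecule where two moved and turned freely, and that motion is now vibration; zero-point energy and thermal enthalpy make up the other +3.1 kcal/mol of the correction. Whatever the class, over 22,021 computed steps in which two molecules become one, the largest with 28 non-hydrogen atoms, the middle one of the corrections is +18.1 kcal/mol; four in five stay between +16.1 kcal/mol and +19.7 kcal/mol; without a class to go by, the estimate is the electronic reaction energy plus 18.1 kcal/mol, give or take 2.0 kcal/mol. That count is mostly of cycloadditions, though, and a whole class of any kind can lie outside its margin, often at about 15 kcal/mol. Set apart as this class, 413 counted steps show a median correction of +17.3 kcal/mol, with +15.5 kcal/mol to +18.9 kcal/mol for four in five; this step lies inside that range. The reaction energy in free energy of a further step of this class is estimated by its electronic reaction energy plus 17.3 kcal/mol, the margin being 1.8 kcal/mol, as far as that range reaches from the median; a margin here is on the correction alone, not on the reaction energy's own accuracy. On this step, by the count of molecules alone, -64.5 kcal/mol plus 18.1 kcal/mol gives -46.4 kcal/mol, 0.3 kcal/mol from the computed -46.1 kcal/mol: inside the count's margin of 2.0 kcal/mol. Worked with the class's median, -64.5 kcal/mol plus 17.3 kcal/mol comes to -47.2 kcal/mol, 1.1 kcal/mol from the computed -46.1 kcal/mol, inside the class's margin of 1.8 kcal/mol; on this step the rule by the count of molecules is the closer of the two. With the geometries unchanged, a better level, ωB97M-V/def2-TZVP, gives this step an electronic reaction energy of -61.4 kcal/mol.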